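The bonds to be made in `CC(C)(C)[CH:4]=[C:3]=O.O=[C:6]=[CH:7]F>>CC(C)(C)[C@@H:4]1[C:3](=O)[C@@H:7](F)[C:6]1=O` are C4-C6 and C3-C7. As drawn, from left to right, this step is a [2+2] cycloaddition of two ketenes to a cyclobutane-1,3-dione.

What are the two molecules? The one on the left, `CC(C)(C)[CH:4]=[C:3]=O`, is a ketene with a tert-butyl group on its end carbon: C4 bears that group and one hydrogen, and C3, double-bonded to C4, also carries a double bond to oxygen. The one on the right, `O=[C:6]=[CH:7]F`, is a ketene too: C7 bears fluorine and one hydrogen, and C6, double-bonded to C7, also carries a double bond to oxygen.

Which atoms pair up? Each new bond joins the substituted carbon of one ketene to the central carbon of the other. C4, with the tert-butyl group, bonds to C6. C7, with the fluorine, bonds to C3. The two central carbons stay unbonded to each other, and so do the two substituted carbons.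

What happens to the bonds already there? No bond breaks. C4-C3 drops to a single bond, and C7-C6 drops to a single bond. The double bonds from C3 and C6 to their oxygens stay as drawn.

What is new in the product? `CC(C)(C)[C@H:4]1[C:6](=O)[C@H:7](F)[C:3]1=O` holds a four-membered carbon ring, with C4, C3, C7 and C6 in that order around it. C3 and C6, each still a carbonyl carbon, are separated in the ring by C4 on one side and C7 on the other. C4 now bears the tert-butyl group and one hydrogen as a ring carbon, C7 the fluorine and one hydrogen, and the drawn structure defines a stereocentre at each of these two atoms.

Geometries from B3LYP-D3(BJ)/def2-SVP; on them electronic energies in the gas phase, barriers from the separated molecules. From B3LYP-D3(BJ)/def2-SVP to ωB97M-V/def2-TZVP this step's barrier goes from 2.9 kcal/mol to 7.2 kcal/mol: by +4.3 kcal/mol. For that change the class's median is +4.6 kcal/mol over 99 steps computed alike; eight of ten lie between +3.6 kcal/mol and +5.9 kcal/mol; this step lies inside that span. In eight of ten or more of these steps the class's median, added to the barrier at B3LYP-D3(BJ)/def2-SVP, gave the barrier at ωB97M-V/def2-TZVP to within 1.3 kcal/mol: on a next step of the class computed alike allow for that much. For this step the sum is 7.5 kcal/mol and the barrier at ωB97M-V/def2-TZVP 7.2 kcal/mol: 0.3 kcal/mol apart, within the allowance; without the median added the miss is 4.3 kcal/mol; this step is itself among the 99 steps counted.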